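How high is the barrier of this step, and what exactly does that number count?

Look at the drawn step: `c1(c(cc2c([CH:6]=[O:5])coc2c1)OC)C.C1CC[CH:1]=[C:7](C1)[N:9]1CCC[C@H]1[C:2](=O)[OH:8]>>C1[C@@H]([C:2](=O)[O-:8])/[N+:9](CC1)=[C:7]1/[C@H:1]([C@@H:6](c2coc3cc(c(cc32)OC)C)[OH:5])CCCC1`. In the substrate, C6 is a formyl carbon, double-bonded to O5 and attached to the furan ring of the benzofuran, whose benzene ring carries a methoxy and a methyl group. In the enamine, C1 belongs to a six-membered ring and is double-bonded to C7, and C7 carries N9, the nitrogen of the proline ring. The carboxylic acid group stands on the ring carbon next to N9, with H8 on O8.

Between the two sides, C6-C1 and O5-H8 form and H8-O8 breaks. C7-C1 becomes single, N9-C7 becomes a double bond and C6-O5 drops to a single bond, so the product is drawn with a positive N9 and a negative O8.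

The step is an addition of a proline enamine to an aldehyde.

The forecaster reasoned that the transfer of H8 would avoid a bare alkoxide, which would be very costly in the gas phase. It expected the separated molecules to gain stabilisation on association. The forecaster thought that conjugation with the benzofuran would make C6 less electrophilic than an aliphatic formyl carbon. Loss of that conjugation should raise the barrier somewhat. The forecaster concluded that the barrier would stay positive.

For the energy change, the forecaster reasoned that trading a carbon-oxygen pi bond for a carbon-carbon sigma bond would be favourable. It expected a zwitterion in the gas phase to give back much of that gain. The new hydroxyl group could recover part of the cost, the forecaster thought. The forecaster concluded that the step would run downhill.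

One convention applies from here on: gas-phase electronic energy is meant, measured from the isolated molecules, save where noted. The neural network potential OrbMol v2 yielded both energies and geometries.

The calculation gives the step a barrier of 2.8 kcal/mol in electronic energy above the separate molecules. For that barrier, the blind guess of 6.0 kcal/mol for the barrier in electronic energy above the separated molecules lay 3.2 kcal/mol too high. The barrier belongs to one starting conformer.

Next comes the kind of energy. The treatment of low modes after Grimme gives each vibration an entropy between that of a harmonic oscillator and that of a free rotor, closer to the rotor the softer the vibration, and it leaves zero-point energy and enthalpy harmonic. The barrier measured from the separated molecules goes up by 15.2 kcal/mol as free energy (Grimme's treatment of low modes, at 298 K and 1 atm) is used instead of electronic energy. The free-energy figure is a barrier of 18.0 kcal/mol in free energy above the isolated molecules.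

Then there is the question of where the count begins, since two partners offer two zeros. The other zero gives a barrier of 13.6 kcal/mol in electronic energy above the complex of the two partners. Counting from the partners' complex instead of the separated molecules puts 10.8 kcal/mol on the electronic barrier. In free energy, the saddle point shows a barrier of 14.3 kcal/mol in free energy above the two partners' complex.

Last comes the product side. This step has a reaction energy that comes to -4.2 kcal/mol in electronic energy between the path's two minima (the zero here is the complex, not the separated molecules). It also has a reaction energy that comes to -15.1 kcal/mol in electronic energy between the isolated, relaxed molecules of the two sides. The blind forecast of -5.0 kcal/mol for the reaction energy in electronic energy between the separated, relaxed molecules of the two sides turned out 10.1 kcal/mol too high. The potential stands in for ωB97M-V in def2-TZVPD. A fit to DFT on like steps lowered the energy of the saddle point by three tenths of a kcal/mol. Zero-point energy is not part of the electronic energies, and a hydrogen moves in this step.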